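In the five-membered ring of the diene `[CH:8]1=[CH:7]C[C:1](c2ccccc2)=[CH:5]1`, a phenyl group sits on the reacting carbon C1. C7, the other end of the diene, bears a hydrogen atom and no substituent, and a ring methylene group links these two ends. In the aldehyde `[O:4]=[CH:3]CF`, the carbonyl carbon C3 carries a hydrogen atom and a fluoromethyl group, and O4 is the carbonyl oxygen. The step as drawn is `c1ccc([C:1]2=[CH:5][CH:8]=[CH:7]C2)cc1.FC[CH:3]=[O:4]>>FC[C@@H:3]1[C@@:1]2(c3ccccc3)C[C@H:7]([CH:8]=[CH:5]2)[O:4]1`. The step drawn here, read from left to right, is a hetero-Diels-Alder reaction of a diene with a heterodienophile. C1-C3 and C7-O4 are the two new bonds. C3-O4, C1-C5 and C8-C7 each drop to a single bond, and C5-C8 rises to a double bond. C1 and C7 become the bridgeheads of `FC[C@H]1O[C@H]2C=C[C@]1(c1ccccc1)C2`. The transition state is endo, and its reacting atoms form a ring of six atoms.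

How high is this saddle point, from which starting point is its height counted, and how does the number depend on the method? Unless something else is named, an energy here is an electronic energy at ωB97M-V/def2-TZVP on geometries from B3LYP-D3(BJ)/def2-SVP in the gas phase and a barrier is counted from the separated molecules. For this step the calculation gives a barrier of 17.7 kcal/mol at ωB97M-V/def2-TZVP//B3LYP-D3(BJ)/def2-SVP in the gas phase, in electronic energy, above the separated molecules.

The minimum at the reactant end of the path is the complex that the two partners form, and it offers a second starting point. The same saddle point then carries a barrier of 24.4 kcal/mol at ωB97M-V/def2-TZVP//B3LYP-D3(BJ)/def2-SVP in the gas phase, in electronic energy, above the complex of the two partners. The gap between the two zeros also appears at the level of the geometries: counted from the complex of the two partners the barrier in electronic energy at B3LYP-D3(BJ)/def2-SVP in the gas phase is 9.3 kcal/mol higher than counted from the separated molecules. The depth of the complex is no sharp number here: in a double-zeta basis close partners borrow each other's basis functions, and that lowers both the complex and the transition state by a few kcal/mol against the separated molecules.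

The level of theory is the next thing to vary. On the geometries optimised at B3LYP-D3(BJ)/def2-SVP, the saddle point's and those of the minima on both sides, the barrier in electronic energy above the separated molecules in the gas phase comes to 14.4 kcal/mol at B3LYP-D3(BJ)/def2-SVP, 19.6 kcal/mol at B3LYP-D3(BJ)/def2-TZVP, 16.9 kcal/mol at M06-2X/6-311+G(d,p), 11.4 kcal/mol at PBE0-D3(BJ)/def2-SVP and 17.7 kcal/mol at ωB97M-V/def2-TZVP. Each of three levels can be set against the level of the geometries. Taking the triple-zeta basis with the same functional, in electronic energy in the gas phase, the change from B3LYP-D3(BJ)/def2-SVP to B3LYP-D3(BJ)/def2-TZVP//B3LYP-D3(BJ)/def2-SVP raises the barrier, counted from the separated molecules, by 5.2 kcal/mol. The next comparison uses a different functional and basis: in electronic energy in the gas phase, the change from B3LYP-D3(BJ)/def2-SVP to M06-2X/6-311+G(d,p)//B3LYP-D3(BJ)/def2-SVP raises the barrier, counted from the separated molecules, by 2.5 kcal/mol. The third keeps the basis and exchanges the functional: in electronic energy in the gas phase, the change from B3LYP-D3(BJ)/def2-SVP to PBE0-D3(BJ)/def2-SVP//B3LYP-D3(BJ)/def2-SVP lowers the barrier, counted from the separated molecules, by 3.0 kcal/mol.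

Two continuum treatments of each of two solvents come last. At B3LYP-D3(BJ)/def2-SVP, in electronic energy, a conductor-like polarizable continuum model of acetonitrile in place of the gas phase raises the barrier, counted from the separated molecules, by 1.4 kcal/mol, and at B3LYP-D3(BJ)/def2-SVP, in electronic energy, the SMD (solvation model based on density) continuum model of acetonitrile in place of the gas phase raises the barrier, counted from the separated molecules, by 2.2 kcal/mol. With the other solvent, at B3LYP-D3(BJ)/def2-SVP, in electronic energy, a conductor-like polarizable continuum model of toluene in place of the gas phase moves the barrier, counted from the separated molecules, by 0.8 kcal/mol: the two values count as about the same. The second treatment of that solvent completes the series: at B3LYP-D3(BJ)/def2-SVP, in electronic energy, the SMD (solvation model based on density) continuum model of toluene in place of the gas phase raises the barrier, counted from the separated molecules, by 2.0 kcal/mol.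

Where does the step lead? The step has a 1.0 kcal/mol reaction energy at B3LYP-D3(BJ)/def2-SVP in the gas phase, in electronic energy, between the minima at the two ends of the path. It also has a -4.6 kcal/mol reaction energy at ωB97M-V/def2-TZVP//B3LYP-D3(BJ)/def2-SVP in the gas phase, in electronic energy, between the minima at the two ends of the path.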